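`C=[C:9]1[C-:4](O)[C@H:7](C)[N@H+:2]1N`

One bond has to break here, N2-C7, and no new bond forms between atoms that were apart. The starting material is `C=[C:9]1[C-:4](O)[C@H:7](C)[N@H+:2]1N`. Its ring has four atoms: N2, C7, C4 and C9. N2 is drawn with a positive charge and carries a hydrogen and an amino group. C4 is drawn with a negative charge and carries the hydroxyl group. C7 carries a methyl group and a hydrogen, and C9 carries the methylene group that stands outside the ring.

The product is `C=[C:9](/[C:4](O)=[CH:7]\C)[NH:2]N`. The ring is open. N2 stays on C9 and is drawn neutral. C4-C7, drawn single in the ring, rises to a double bond in the open chain. C4 is still joined to C9, so the chain runs from the methylene group through C9 and C4 to C7 and its methyl group. The formal charges of the starting material are gone from the drawing.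

The reacting atoms are the four ring atoms themselves. What is open? How long is the breaking bond at the top of the climb, and what is left of it there? Where on the path does the transition state lie? How high is the barrier? And where does the molecule stand close to the product end?

Two conventions come before any value. On the energies, energies are given in electronic energy at B3LYP-D3(BJ)/def2-SVP in the gas phase, unless something else is named, and a barrier is counted from the minimum at the reactant end of the path. On the bonding, bond orders are Wiberg bond orders in the IAO basis and charges are IAO charges.

Now follow the path from the ring toward the open chain, and keep an eye on the distance between the ring nitrogen and the carbon with the methyl group. The place to stop is the top of the climb. The calculation gives that 27% into the stretch of the path in which the bonds change, the electronic energy at B3LYP-D3(BJ)/def2-SVP in the gas phase stands at 11.6 kcal/mol above the minimum at the reactant end of the path; N2-C7 is 1.83 Å long (bond order 0.60). That stop is the saddle point itself: the transition state comes at 27% of the stretch of the path in which the bonds change. As for its character, judged by how far the bond changes have come, the transition state is early.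

How high is the climb, then? For the ring opening the calculation gives an 11.6 kcal/mol barrier in electronic energy above the minimum at the reactant end of the path at B3LYP-D3(BJ)/def2-SVP in the gas phase. A second method on the same geometries gives a 14.9 kcal/mol barrier in electronic energy above the minimum at the reactant end of the path at ωB97M-V/def2-TZVP//B3LYP-D3(BJ)/def2-SVP in the gas phase.

Does the path pause anywhere on the way across? According to the calculation, the path has a single stage. At what point is the breaking bond midway through its change? The calculation gives that N2-C7 reaches half of its change at 39% of the stretch of the path in which the bonds change.

Beyond the top, the thing to watch is again the gap between nitrogen and carbon, and with it the energy counted from the ring. Close to the product end, the calculation gives that 95% into the stretch of the path in which the bonds change, the electronic energy at B3LYP-D3(BJ)/def2-SVP in the gas phase stands at -21.5 kcal/mol above the minimum at the reactant end of the path; N2-C7 is 2.36 Å long (bond order 0.06).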